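Which bonds have to be made and broken in `CC[C@@H:7](c1ccncc1)[C:3](=O)[CH:9]=[N+:2]=[N-:5]>>CC[C@@H:7](c1ccncc1)[CH:9]=[C:3]=O.[N:2]#[N:5]`? C7-C9 forms, C7-C3 breaks and C9-N2 breaks, so one bond is made and two are lost. C3-C9 rises to a double bond, and N2 and N5 depart as a molecule of dinitrogen. Now look at C7, the carbon that carries the ethyl group, a hydrogen and the six-membered nitrogen ring: you see it leave C3 and end up on C9, while C3 keeps its oxygen.

The step drawn here, read from left to right, is a Wolff rearrangement.

The saddle point and the minima on both sides were optimised at B3LYP-D3(BJ)/def2-SVP in the gas phase, and every other level you meet today is a single point on those structures. What is open? How high is the barrier, what reaction energy goes with it, and how far do those numbers differ from level to level?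

One convention now: what follows is electronic energy at B3LYP-D3(BJ)/def2-SVP in the gas phase wherever nothing else is named, with each barrier counted from the reactant at its lowest located minimum. So, how high is the barrier? The calculation gives a 43.5 kcal/mol barrier in electronic energy above the reactant at its lowest located minimum at B3LYP-D3(BJ)/def2-SVP in the gas phase. And the reaction energy? The step comes with a reaction energy of -20.9 kcal/mol in electronic energy between the separate, relaxed molecules of the two sides at B3LYP-D3(BJ)/def2-SVP in the gas phase.

What does the dispersion term do here? At B3LYP-D3(BJ)/def2-SVP, in electronic energy, the D3(BJ) dispersion term raises the barrier, counted from the reactant at its lowest located minimum, by 1.1 kcal/mol. Take that term away, keep the basis set, and you have a 42.4 kcal/mol barrier in electronic energy above the reactant at its lowest located minimum at B3LYP/def2-SVP//B3LYP-D3(BJ)/def2-SVP in the gas phase. Beside it stands a reaction energy of -24.7 kcal/mol in electronic energy between the separate, relaxed molecules of the two sides at B3LYP/def2-SVP//B3LYP-D3(BJ)/def2-SVP in the gas phase.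

What happens when you also change the basis set? You arrive at a 39.6 kcal/mol barrier in electronic energy above the reactant at its lowest located minimum at B3LYP/6-31G(d)//B3LYP-D3(BJ)/def2-SVP in the gas phase. The two ends of the step now give a reaction energy of -25.9 kcal/mol in electronic energy between the separate, relaxed molecules of the two sides at B3LYP/6-31G(d)//B3LYP-D3(BJ)/def2-SVP in the gas phase. Going from B3LYP-D3(BJ)/def2-SVP to B3LYP/6-31G(d)//B3LYP-D3(BJ)/def2-SVP, in electronic energy in the gas phase, lowers the barrier, counted from the reactant at its lowest located minimum, by 3.9 kcal/mol.

Next, restore the dispersion term and the basis set of the geometry's level, and change the functional. Now you read a 48.2 kcal/mol barrier in electronic energy above the reactant at its lowest located minimum at PBE0-D3(BJ)/def2-SVP//B3LYP-D3(BJ)/def2-SVP in the gas phase. With it goes a reaction energy of -17.9 kcal/mol in electronic energy between the separate, relaxed molecules of the two sides at PBE0-D3(BJ)/def2-SVP//B3LYP-D3(BJ)/def2-SVP in the gas phase. Going from B3LYP-D3(BJ)/def2-SVP to PBE0-D3(BJ)/def2-SVP//B3LYP-D3(BJ)/def2-SVP, in electronic energy in the gas phase, raises the barrier, counted from the reactant at its lowest located minimum, by 4.7 kcal/mol.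

The last level changes both the functional and the basis set. Here you find a 37.0 kcal/mol barrier in electronic energy above the reactant at its lowest located minimum at ωB97X-D/6-311+G(d,p)//B3LYP-D3(BJ)/def2-SVP in the gas phase. The step then comes with a reaction energy of -30.4 kcal/mol in electronic energy between the separate, relaxed molecules of the two sides at ωB97X-D/6-311+G(d,p)//B3LYP-D3(BJ)/def2-SVP in the gas phase. Going from B3LYP-D3(BJ)/def2-SVP to ωB97X-D/6-311+G(d,p)//B3LYP-D3(BJ)/def2-SVP, in electronic energy in the gas phase, lowers the barrier, counted from the reactant at its lowest located minimum, by 6.5 kcal/mol.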